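3-fluorophenyl member: `Fc1cccc([CH2:7][OH:1])c1.COC[N:3]=[CH2:2]>>Fc1cccc([CH:7]=[O:1])c1.COC[NH:3][CH3:2]`
Oxazol-2-yl member: `c1coc([CH2:7][OH:1])n1.COC[N:3]=[CH2:2]>>c1coc([CH:7]=[O:1])n1.COC[NH:3][CH3:2]`

The two reactions drawn here belong to one class: read from left to right, each is an uncatalysed transfer of two hydrogens from an alcohol to an imine.

The one change between the two drawings is the group on C7: a 3-fluorophenyl ring in the 3-fluorophenyl member, an oxazol-2-yl ring in the oxazol-2-yl member. The phenyl ring is six-membered, with fluorine meta to the attachment point. The oxazole ring is five-membered, and its attachment carbon stands between the ring oxygen and the ring nitrogen.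

In each member the alcohol is a primary one: C7 carries O1, H7, a second hydrogen and the ring, and H1 sits on O1. The imine is identical in both: the terminal methylene carbon C2 is double-bonded to N3, and N3 carries a methoxymethyl group. In both members H7-C2 forms, H1-N3 forms, H7-C7 breaks and O1-H1 breaks. C7-O1 rises to a double bond, and C2-N3 drops to a single bond. The varied group is bonded directly to C7, which gives up H7, so it sits on a reacting atom.

The products are an aldehyde, with the varied group on its carbonyl carbon C7, and a secondary amine, in which N3 holds the former H1 and the methyl carbon C2 holds the former H7.

A barrier means, for both members, the height above the separated molecules; at 1.0 kcal/mol or less a gap counts as too close to call; the geometries come from the gas phase for both media; all barriers here are electronic energies from one level, B3LYP-D3(BJ)/def2-SVP. In the gas phase, the 3-fluorophenyl member has a barrier of 13.7 kcal/mol and the oxazol-2-yl member one of 17.3 kcal/mol; between the two lies a gap of 3.6 kcal/mol, the 3-fluorophenyl member being the lower. In a conductor-like polarizable continuum model of toluene one finds a barrier of 14.9 kcal/mol for the 3-fluorophenyl member and of 17.3 kcal/mol for the oxazol-2-yl member; between the two lies a gap of 2.4 kcal/mol, the 3-fluorophenyl member being the lower. With the change of medium the 3-fluorophenyl member's barrier moves by +1.2 kcal/mol and the oxazol-2-yl member's by 0.0 kcal/mol; with its sign, as the oxazol-2-yl member's barrier less the 3-fluorophenyl member's, the gap reads +3.6 kcal/mol and then +2.4 kcal/mol: a move of 1.2 kcal/mol. With 192 pairs of 189 reactions of this class counted, barriers move by 0.8 kcal/mol in the median, gaps by 0.2 kcal/mol, each taken without its sign; in eight of ten pairs the gap moves by 0.4 kcal/mol at most; taken over the 103 pairs whose gap is called in the gas phase: the same order in the conductor-like model of toluene in 88, the other order in none, too close to call in 15; this pair is among those counted. Should a further pair of this class come up, the estimate of the gap in the conductor-like model of toluene is the gap in the gas phase, to within 0.4 kcal/mol in eight cases of ten; a single barrier is another matter: its median move, 0.8 kcal/mol, is at least twice the gap's, 0.2 kcal/mol; these numbers leave aside how near the continuum model comes to the truth. Worked on this pair: a move of 1.2 kcal/mol, beyond the allowance of 0.4 kcal/mol; the pair's order holds: the 3-fluorophenyl member has the lower barrier in the gas phase and in the conductor-like model of toluene.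

How often such an estimate holds was counted on some computed cases of the class; for further cases it may hold less often.

With the geometries unchanged, a better level, ωB97M-V/def2-TZVP, gives gas-phase barriers of 25.6 kcal/mol for the 3-fluorophenyl member and 30.0 kcal/mol for the oxazol-2-yl member.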